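Start with the frontier orbitals, and with whose they are: partner A is `[CH2:2]=[O+:9][O-:4]`, which bears C2, O4 and O9, and partner B is `[CH2:1]=[C:7](C)S(C)(=O)=O`, which bears C1 and C7. Partner A has the HOMO of partner A at -6.7 eV at B3LYP-D3(BJ)/def2-SVP and the LUMO of partner A at -2.6 eV at B3LYP-D3(BJ)/def2-SVP. Partner B has the HOMO of partner B at -7.7 eV at B3LYP-D3(BJ)/def2-SVP and the LUMO of partner B at -1.0 eV at B3LYP-D3(BJ)/def2-SVP. Which pairing of a filled with an empty orbital has the narrower gap? The gap from the HOMO of partner A to the LUMO of partner B at B3LYP-D3(BJ)/def2-SVP, 5.7 eV, is larger than the gap from the HOMO of partner B to the LUMO of partner A at B3LYP-D3(BJ)/def2-SVP, 5.2 eV.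

What do these two molecules have to do? The step as drawn is `[CH2:2]=[O+:9][O-:4].CS(=O)(=O)[C:7](C)=[CH2:1]>>CS(=O)(=O)[C@:7]1(C)[CH2:2][O:9][O:4][CH2:1]1`. The step drawn here, read from left to right, is a 1,3-dipolar cycloaddition of a carbonyl oxide to an alkene.

Read the structures atom by atom. In partner A, C2 is a methylene carbon doubly bonded to O9, which bears the formal positive charge, and O9 is bonded to O4, which bears the formal negative charge. In partner B, C1 is doubly bonded to C7. C7 bears a methyl group and the methylsulfonyl group, and C1 carries two hydrogens. Two bonds form: C2-C7 and O4-C1. C2-O9 drops to a single bond, and C7-C1 drops to a single bond. The product holds a five-membered ring with an oxygen-oxygen bond in it.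

Three things remain open. How long are the new bonds at the saddle point? Does one of them come ahead of the other, given that C7 carries two groups and C1 none? And what does the step cost?

The charges are IAO charges and the bond orders are of Wiberg's kind, in the IAO basis, at B3LYP-D3(BJ)/def2-SVP. The optimised endo transition state has a single imaginary frequency of 214i cm-1 and C2-C7 at 2.53 Å and O4-C1 at 2.22 Å at the transition state. Lengths need a reference, so where do these bonds end up? The path closes with C2-C7 at 1.56 Å at the product end of the path and O4-C1 at 1.42 Å.

How much bonding exists at the saddle point? The structure there has C2-C7 with a bond order of 0.19 at the transition state and O4-C1 with a bond order of 0.25. And the two bonds drawn double on the left? They stand as C2-O9 with a bond order of 1.46 and C7-C1 with a bond order of 1.66.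

Bond orders need a scale as well. Measured against the whole change, C2-C7 stands at 17% of its change in bond order, and O4-C1 stands at 22% of its change in bond order. Is either new bond ahead, then? O4-C1 and C2-C7 are about equally far along at the transition state. Where on the path does this place the saddle point? The transition state is early, and on average the two forming bonds stand at 19% of their change in bond order at the transition state.

Now the cost. Energies are given in electronic energy at PBE0-D3(BJ)/def2-SVP//B3LYP-D3(BJ)/def2-SVP in the gas phase, unless something else is named, and a barrier is counted from the complex of the two partners. The climb to the saddle point comes out as a barrier of 0.4 kcal/mol in electronic energy above the complex of the two partners at PBE0-D3(BJ)/def2-SVP//B3LYP-D3(BJ)/def2-SVP in the gas phase. Where does the step end? The calculation closes the path with a reaction energy in electronic energy between the minima at the two ends of the path at PBE0-D3(BJ)/def2-SVP//B3LYP-D3(BJ)/def2-SVP in the gas phase that comes to -63.9 kcal/mol.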